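`Cl[C:2]#[N+:9][O-:3].CO/[CH:7]=[CH:6]\C>>CO[C@H:7]1[C:2](Cl)=[N:9][O:3][C@H:6]1C`

`Cl[C:2]#[N+:9][O-:3].CC/[CH:7]=[CH:6]\C>>CC[C@@H:7]1[C:2](Cl)=[N:9][O:3][C@@H:6]1C`

The pair shown is made of two reactions of a single class: from left to right as drawn, a 1,3-dipolar cycloaddition of a nitrile oxide to an alkene each time.

Both the methoxy member and the ethyl member have the same nitrile oxide on the left-hand side, with chlorine on C2, a triple bond C2-N9, and O3 on N9. Beside it stands an alkene whose double bond C7-C6 carries a methyl group on C6. The right-hand side of each is one molecule, a five-membered ring of C2, N9, O3, C6 and C7. It has two bonds that the left-hand side lacks: C2-C7 and O3-C6. No bond is gone outright. C7-C6 drops to a single bond, C2-N9 is drawn as a double bond, and the formal charges on N9 and O3 are gone. The one changed group sits on C7: a methoxy group, attached through its oxygen, in the methoxy member, and an ethyl group in the ethyl member. On both sides it stands directly on C7, an atom whose bonds change, and on the right-hand side C7 is the ring carbon bonded to C2 and C6.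

The level B3LYP-D3(BJ)/def2-SVP and the gas phase are common to the four reaction energies; structures are not part of the comparison: reactants and products are those of B3LYP-D3(BJ)/def2-SVP, and so are the harmonic frequencies; which member has the lower, that is the more negative, reaction energy is said only for differences above 1.0 kcal/mol; either member's reaction energy is a difference between the separate, relaxed molecules of the two sides: right-hand side less left-hand side; the conditions behind a free energy are an ideal gas at 1 atm for each molecule, and 298.15 K; both reactions join two molecules into one; the entropy lost with the free motion of two molecules enters only the free energy, with a plus sign.

In electronic energy the methoxy member shows a reaction energy of -51.4 kcal/mol, the ethyl member one of -55.6 kcal/mol: a difference of 4.2 kcal/mol, and the ethyl member lies lower.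

In free energy the reaction energy of the methoxy member is -32.0 kcal/mol and that of the ethyl member -35.7 kcal/mol; the ethyl member's reaction energy is the lower of the two, by 3.7 kcal/mol.

Subtracting the methoxy member's reaction energy from the ethyl member's gives the energy of a formal exchange: the ethyl member's reaction forwards, the methoxy member's backwards.

Between electronic energy and free energy the shifts in reaction energy are +19.4 kcal/mol for the methoxy member, +19.9 kcal/mol for the ethyl member; the difference between the two changes by 0.5 kcal/mol, from -4.2 kcal/mol to -3.7 kcal/mol.

For 865 pairs from 961 reactions of the class, signs aside, the median is 17.2 kcal/mol for a reaction energy's shift and 0.5 kcal/mol for a difference's change, and 1.0 kcal/mol bounds the change in eight pairs out of ten; ranking is possible in electronic energy for 624 pairs: in free energy the ranking comes out the same in 553, opposite in none, too close to call in 71; that count includes this pair.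

If a further pair from the class is to be judged, the difference in electronic energy serves as the estimate in free energy, to within 1.0 kcal/mol eight times out of ten; the lower member stays the lower in 553 of 624 pairs that can be ranked; one reaction energy alone shifts by 17.2 kcal/mol in the median, at least double the 0.5 kcal/mol of a difference; whether the harmonic treatment is right in itself, these counts do not say.

This pair: a change of 0.5 kcal/mol in the difference, within the 1.0 kcal/mol that covers eight pairs in ten; and the ethyl member keeps the lower reaction energy from electronic energy to free energy.

How often such an estimate holds was counted on some computed cases of the class; for further cases it may hold less often.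

B3LYP-D3(BJ)/def2-SVP puts the electronic reaction energies too high: on the same geometries ωB97M-V/def2-TZVP gives -58.7 kcal/mol for the methoxy member and -63.0 kcal/mol for the ethyl member.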